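The 2-furyl member: `C/[C:2](=[CH:9]/[C:6](c1ccco1)=[O:3])[O:5][CH:1]=O>>C[C:2](/[CH:9]=[C:6](/c1ccco1)[O:3][CH:1]=O)=[O:5]`. The trifluoromethyl member: `C/[C:2](=[CH:9]/[C:6](C(F)(F)F)=[O:3])[O:5][CH:1]=O>>C[C:2](/[CH:9]=[C:6](/C(F)(F)F)[O:3][CH:1]=O)=[O:5]`.

As drawn, from left to right, either reaction is a 1,5-shift of an acyl group between the two oxygens of an enol ester of a 1,3-dicarbonyl compound.

Both reactions share one chain of reacting atoms, O5, C2, C9, C6 and O3, and in both reactants the formyl carbon C1 is bonded to O5. Each reactant is an enol formate: C2 carries a methyl group and O5 and is double-bonded to C9, and C9, which bears one hydrogen, is bonded to the ketone carbon C6, whose carbonyl oxygen is O3. The O3-C1 bond forms and the O5-C1 bond breaks. Within the chain, C2-O5 rises to a double bond, O3-C6 drops to a single bond, C6-C9 rises to a double bond and C9-C2 drops to a single bond. The one group that is changed sits on C6: the 2-furyl member has a furan ring there, attached through the ring carbon next to the ring oxygen, and the trifluoromethyl member has a carbon bearing three fluorine atoms. C6 neither gains nor loses a bonded neighbour, and it is directly bonded to O3, the atom that gains C1. Each product is again an enol formate, now with the formyl group on O3, and C2 with O5 forms the carbonyl of a methyl ketone.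

The zero of both barriers is the reactant at its lowest located minimum; each structure is the one optimised at B3LYP-D3(BJ)/def2-SVP, whatever the level of its energy; the barriers are told in electronic energy, in the gas phase; no lower barrier is named where the two lie within 1.0 kcal/mol. At B3LYP-D3(BJ)/def2-SVP one finds a barrier of 10.8 kcal/mol for the 2-furyl member and of 12.4 kcal/mol for the trifluoromethyl member: the two lie 1.6 kcal/mol apart, and the 2-furyl member has the lower barrier. The barriers at B3LYP-D3(BJ)/def2-TZVP are 10.4 kcal/mol for the 2-furyl member and 12.3 kcal/mol for the trifluoromethyl member, a gap of 1.9 kcal/mol with the 2-furyl member as the lower. The change from B3LYP-D3(BJ)/def2-SVP to B3LYP-D3(BJ)/def2-TZVP moves the 2-furyl member's barrier by -0.4 kcal/mol and the trifluoromethyl member's by -0.1 kcal/mol; the trifluoromethyl member's barrier less the 2-furyl member's makes a gap of +1.6 kcal/mol before the change and of +1.9 kcal/mol after, a move of 0.3 kcal/mol. Across 311 counted pairs of 235 reactions in this class, a gap moves by 0.3 kcal/mol in the median where a barrier moves by 0.3 kcal/mol (sizes alone), and by 0.7 kcal/mol or less in eight pairs of ten; the order that is called at B3LYP-D3(BJ)/def2-SVP, in 175 pairs, stands at B3LYP-D3(BJ)/def2-TZVP in 144, is turned round in none and is too close to call in 31; this pair is among those counted. Where a further pair of the class comes in, the gap at B3LYP-D3(BJ)/def2-TZVP is estimated as the gap at B3LYP-D3(BJ)/def2-SVP, plus or minus 0.7 kcal/mol in eight cases of ten; a single barrier moves no further here than a gap: 0.3 kcal/mol in the median against 0.3 kcal/mol; how true either level is lies outside these numbers. For this pair the gap's move is 0.3 kcal/mol: within the 0.7 kcal/mol of eight in ten; the 2-furyl member has the lower barrier at B3LYP-D3(BJ)/def2-SVP and at B3LYP-D3(BJ)/def2-TZVP alike: the order holds.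

How often such an estimate holds was counted on some computed cases of the class; for further cases it may hold less often.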